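`CC/[CH:5]=[N+:8](/C)[O-:3].C[Se][CH:6]=[CH2:9]>>CC[C@@H:5]1[N:8](C)[O:3][C@@H:6]([Se]C)[CH2:9]1`

`CC/[CH:5]=[N+:8](/C)[O-:3].C[CH:6]=[CH2:9]>>CC[C@@H:5]1[N:8](C)[O:3][C@@H:6](C)[CH2:9]1`

The two reactions shown share their class: either one, taken from left to right as drawn, is a 1,3-dipolar cycloaddition of a nitrone to an alkene.

The two drawings differ at one position: the group on C6 is methylseleno in the methylseleno member and methyl in the methyl member. On the left-hand side of each reaction stand two molecules. One is the nitrone, in which C5 is double-bonded to N8, N8 bears a positive formal charge, and O3, bonded to N8, bears a negative one. The other is an alkene with a double bond between C6 and C9. On the right-hand side stands one molecule, built on a five-membered ring that runs through O3, N8, C5, C9 and C6. This ring holds two bonds absent from the left-hand side: C5-C9 and O3-C6. C5-N8 drops to a single bond, C9-C6 drops to a single bond, and the formal charges on N8 and O3 are gone. In the methylseleno member, selenium joins the group to C6; in the methyl member, the group's carbon does. On the left-hand side, C6 is an atom of the alkene double bond. On the right-hand side, the group stays on C6, now a ring carbon bonded to O3 and C9. In both members, then, the group sits directly on an atom whose bonds change.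

The four numbers rest on the structures optimised at B3LYP-D3(BJ)/def2-SVP; gas phase and electronic energy are common to the four reaction energies; one definition serves both members: right-hand side less left-hand side, taken between the separate, relaxed molecules of the two sides; reaction energies are ranked with their signs, the more negative being the lower, and not ranked at 1.0 kcal/mol or less apart. For the reaction energy at M06-2X/def2-TZVP the calculation returns -31.1 kcal/mol for the methylseleno member and -33.1 kcal/mol for the methyl member; the difference comes to 2.0 kcal/mol, and the lower value belongs to the methyl member. The methylseleno member has a reaction energy of -33.2 kcal/mol at ωB97M-V/def2-TZVP, the methyl member one of -34.7 kcal/mol: the methyl member is lower in reaction energy by 1.5 kcal/mol. The methyl member's reaction energy less the methylseleno member's equals the energy of an exchange on paper, in which the methyl member's reaction runs forwards and the methylseleno member's backwards. The shifts from M06-2X/def2-TZVP to ωB97M-V/def2-TZVP are -2.1 kcal/mol (the methylseleno member) and -1.6 kcal/mol (the methyl member); the difference was -2.0 kcal/mol and becomes -1.5 kcal/mol: a change of 0.5 kcal/mol. For this class the count runs over 534 pairs, which draw on 643 reactions: one reaction energy shifts by 1.7 kcal/mol and a pair's difference by 0.3 kcal/mol (median sizes); in eight pairs out of ten the difference changes by 0.6 kcal/mol at most; for the 381 pairs that can be ranked at M06-2X/def2-TZVP, the ranking at ωB97M-V/def2-TZVP is the same in 357, reversed in none and too close to call in 24; this pair is one of the pairs counted for the class. Given a further pair from this class, estimate the difference at ωB97M-V/def2-TZVP by the one at M06-2X/def2-TZVP; eight times out of ten the two lie within 0.6 kcal/mol; in 357 of the 381 ranked pairs the lower member stays the same; a difference changes by 0.3 kcal/mol in the median, a reaction energy on its own shifts by 1.7 kcal/mol: at least twice as much; whether either level is right in itself, these counts do not say. In this pair the difference changes by 0.5 kcal/mol, within the rule's 0.6 kcal/mol; and the methyl member keeps the lower reaction energy from M06-2X/def2-TZVP to ωB97M-V/def2-TZVP.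

How often such an estimate holds was counted on some computed cases of the class; for further cases it may hold less often.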